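`CC(C)O[C:3]1=[CH:9][CH2:1][S:7](=O)(=O)[C@@H:6]1C`

The reactant is a five-membered ring with one sulfur and four carbons. An isopropoxy group reaches C3 through its oxygen, and C3 carries the ring's double bond to C9. A methyl group sits on C6, the ring carbon between C3 and S7, and C6 also holds one hydrogen. C1 is a methylene carbon between C9 and S7. S7 carries two oxygens, each bonded to S7 alone, and its two carbon neighbours are C1 and C6. C1 stands next to C9 and C6 next to C3, so each carbon bonded to S7 has a neighbour in the double bond.

The reaction as drawn is `CC(C)O[C:3]1=[CH:9][CH2:1][S:7](=O)(=O)[C@@H:6]1C>>CC(C)O/[C:3]([CH:9]=[CH2:1])=[CH:6]\C.O=[S:7]=O`. The step drawn here, read from left to right, is a cheletropic loss of sulfur dioxide from a 3-sulfolene to a diene.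

On the right of the arrow the four carbons C1, C9, C3 and C6 form an open chain, with the isopropoxy group on C3 and the methyl group on C6, and S7 stands apart with its two oxygens. Comparing the two sides, two bonds break, C1-S7 and C6-S7. C1-C9 rises to a double bond, C3-C6 rises to a double bond, and C9-C3 drops to a single bond.

Three things stay open. How high does the path climb from the ring to the saddle point? Where on the stretch in which the bonds change does the transition state lie? And do C1-S7 and C6-S7 change together or one after the other?

Energies now enter the argument, and barriers are counted from the minimum at the reactant end of the path; unless something else is named they are given in electronic energy, in the gas phase, at B3LYP-D3(BJ)/def2-SVP. Both carbon-sulfur bonds can be followed by length and by bond order, and charges are IAO charges and bond orders are Wiberg bond orders in the IAO basis. Along the path from the reactant end the place to look is the pair of bonds to S7, and at 3% of the stretch of the path in which the bonds change the electronic energy at B3LYP-D3(BJ)/def2-SVP in the gas phase is 5.7 kcal/mol above the minimum at the reactant end of the path, with C1-S7 at 1.88 Å (bond order 0.71), C6-S7 at 1.88 Å (0.69).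

The next place to look is the top of the climb. The transition state comes at 45% of the stretch of the path in which the bonds change, and judged by how far the bond changes have come, the transition state is central. The saddle point carries a barrier in electronic energy above the minimum at the reactant end of the path at B3LYP-D3(BJ)/def2-SVP in the gas phase that comes to 17.3 kcal/mol. Beside it stands a barrier in electronic energy above the minimum at the reactant end of the path at ωB97M-V/def2-TZVP//B3LYP-D3(BJ)/def2-SVP in the gas phase that comes to 31.9 kcal/mol.

Now the pair of bonds at S7 again, taken one at a time. At which place on the path does each reach the midpoint of its change? C1-S7 is half changed at 38% of the stretch of the path in which the bonds change, and C6-S7 is half changed at 53% of that stretch. For the saddle point itself, at the transition state, C6-S7 is less advanced than C1-S7. For the profile as a whole, the path runs in one stage.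

Past the saddle point the eye returns to C1, C6 and S7, the atoms of these two bonds. Next, at 75% of the stretch of the path in which the bonds change the electronic energy at B3LYP-D3(BJ)/def2-SVP in the gas phase is 11.3 kcal/mol above the minimum at the reactant end of the path, with C1-S7 at 2.82 Å (bond order 0.07), C6-S7 at 2.41 Å (0.22). The point at 75% of that stretch is not the path's end: its energy stands 10.7 kcal/mol above the minimum at the product end of the path. The calculation gives a reaction energy of 0.6 kcal/mol in electronic energy between the minima at the two ends of the path at B3LYP-D3(BJ)/def2-SVP in the gas phase. This step's reaction energy is better taken from ωB97M-V/def2-TZVP, which on the same geometries gives +16.1 kcal/mol.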